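To see which bonds have to be made and which have to be broken, take the step as drawn: `COC(=O)[C:1]#[N+:8][N-:2]C.FC(F)(F)[C:9]#[N:5]>>COC(=O)[c:1]1[n:8][n:2](C)[c:9](C(F)(F)F)[n:5]1`. Two new bonds are needed, C1-N5 and N2-C9. Look at where they go. C1 carries the ester group and is triply bonded to N8 in the drawing, N8 is joined to N2, and N2 carries the methyl group. On the other molecule, C9 carries the trifluoromethyl group and is triply bonded to N5. So C1 has to find N5, and N2 has to find C9. Does any bond break outright? As drawn, none does: C1-N8, N8-N2 and N5-C9 all stay in place as ring bonds of the product. You end with a ring built from C1, N8, N2, C9 and N5. The step drawn here, read from left to right, is a 1,3-dipolar cycloaddition of a nitrile imine to a nitrile.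

At the transition state the reacting atoms form a ring of five atoms. The saddle point and the minima on both sides were optimised at B3LYP-D3(BJ)/def2-SVP in gas phase, and every other level here is a single point on those geometries. What is open? How high is the barrier at that level, where do you count it from, and what number does each other level put on this one saddle point? And how far does each of those numbers stand from the first one? For all that comes now, energies are given in electronic energy at B3LYP-D3(BJ)/def2-SVP in the gas phase, unless something else is named, and a barrier is counted from the separated molecules.

Start at the geometry's own level. What does the climb to the saddle point come to? The calculation finds a 0.0 kcal/mol barrier in electronic energy above the separated molecules at B3LYP-D3(BJ)/def2-SVP in the gas phase. The two partners also form a complex, and that minimum is a second starting point, with a 7.4 kcal/mol barrier in electronic energy above the complex of the two partners at B3LYP-D3(BJ)/def2-SVP in the gas phase. Counted from the complex of the two partners the barrier in electronic energy at B3LYP-D3(BJ)/def2-SVP in the gas phase is 7.4 kcal/mol higher than counted from the separated molecules. Keep basis-set superposition in mind: with a double-zeta basis, partners that sit close use each other's basis functions, so the complex and the saddle point both come out a few kcal/mol too low relative to the separated molecules.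

Now keep those geometries as they stand. On them you get a 0.0 kcal/mol barrier in electronic energy above the separated molecules at B3LYP-D3(BJ)/6-31G(d)//B3LYP-D3(BJ)/def2-SVP in the gas phase, and on the same geometries the complex as starting point gives a 7.0 kcal/mol barrier in electronic energy above the complex of the two partners at B3LYP-D3(BJ)/6-31G(d)//B3LYP-D3(BJ)/def2-SVP in the gas phase. And the last barrier for this saddle point? On those geometries you get a 5.6 kcal/mol barrier in electronic energy above the separated molecules at B3LYP/6-31G(d)//B3LYP-D3(BJ)/def2-SVP in the gas phase.

What about the whole step, from the two reactants to the product? At the geometry's own level you get a reaction energy of -90.6 kcal/mol in electronic energy between the separate, relaxed molecules of the two sides at B3LYP-D3(BJ)/def2-SVP in the gas phase. Then, on the same geometries, comes a reaction energy of -89.2 kcal/mol in electronic energy between the separate, relaxed molecules of the two sides at B3LYP-D3(BJ)/6-31G(d)//B3LYP-D3(BJ)/def2-SVP in the gas phase. Last, on those geometries, comes a reaction energy of -83.6 kcal/mol in electronic energy between the separate, relaxed molecules of the two sides at B3LYP/6-31G(d)//B3LYP-D3(BJ)/def2-SVP in the gas phase.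

How far, then, does each single point stand from the geometry's own level for the barrier? Take them in the same order. Going from B3LYP-D3(BJ)/def2-SVP to B3LYP-D3(BJ)/6-31G(d)//B3LYP-D3(BJ)/def2-SVP, in electronic energy in the gas phase, moves the barrier, counted from the separated molecules, by 0.0 kcal/mol, which counts as about the same. For the remaining level, going from B3LYP-D3(BJ)/def2-SVP to B3LYP/6-31G(d)//B3LYP-D3(BJ)/def2-SVP, in electronic energy in the gas phase, raises the barrier, counted from the separated molecules, by 5.6 kcal/mol.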